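Start with the groups on and next to the reacting atoms in `C[N+:1]([C-:9](CC#N)[CH:8]=[CH2:7])=[CH2:5]>>C[N:1]1[C:9](CC#N)=[CH:8][CH2:7][CH2:5]1`. The step drawn here, read from left to right, is a 1,5-electrocyclisation of a C-vinyl azomethine ylide. In the reactant, C5 is a methylene end, double-bonded to N1, which carries a methyl group and the formal plus charge. C9 carries the formal minus charge and a cyanomethyl group, and through C8 it is joined to C7, the methylene end of the vinyl group. C5 and C7 each carry two hydrogens as drawn, and they are the two carbons that meet. The C5-C7 bond is new on the product side, and no bond is gone outright. N1-C5 drops to a single bond, C8-C7 drops to a single bond, and C9-C8 rises to a double bond. The product is a five-membered ring holding N1, C5, C7, C8 and C9, and the formal charges on N1 and C9 are gone. Everything here is at B3LYP-D3(BJ)/def2-SVP in the gas phase, the geometries and harmonic frequencies too; a reaction energy here is the product side's energy less the reactant side's, taken between the reactant and the product, each at its lowest located minimum; throughout this class one molecule becomes another. A correction of +2.1 kcal/mol leads from this step's reaction energy of -39.7 kcal/mol in electronic energy to -37.6 kcal/mol with zero-point energy. Zero-point energy is what vibrations hold even at absolute zero; the number of molecules stays the same, so no free motion is traded for vibration: the correction comes from vibrations that have grown stiffer or softer. Leaving the class aside and counting all 14,077 computed steps in which one molecule becomes another, none larger than 26 non-hydrogen atoms, the corrections have their median at 0.0 kcal/mol; -0.9 kcal/mol to +1.8 kcal/mol holds four in five; for any such step of a class not counted here the electronic reaction energy stands as the estimate; margin 1.8 kcal/mol. The 124 steps counted for this class have their median correction at +2.1 kcal/mol, and four in five of the corrections lie between +1.8 kcal/mol and +2.5 kcal/mol; this step lies inside that range. To estimate the reaction energy with zero-point energy of a further step of this class, add 2.1 kcal/mol to its electronic reaction energy and allow 0.4 kcal/mol, as far as that range reaches from the median; neither margin says how accurate a reaction energy is at this level: each measures the spread of the correction. Here the rule by the count of molecules leaves -39.7 kcal/mol as it stands, and the calculation gives -37.6 kcal/mol: a gap of 2.1 kcal/mol, outside that rule's margin of 1.8 kcal/mol. With the class's median, -39.7 kcal/mol plus 2.1 kcal/mol, the estimate for this step, -37.6 kcal/mol, meets the computed value to the tenth; here the class's rule comes nearer.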